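In the drawn reaction `[N-:3]=[N+:2]=[O:9].CCOC(=O)C[C:6]#[CH:8]>>CCOC(=O)C[c:6]1[n:3][n:2][o:9][cH:8]1`, the reacting carbons are the two alkyne carbons, and they carry different groups: C8 bears a hydrogen, whereas C6 bears a methylene group, whose carbon is joined to the carbonyl carbon of an ethyl ester. As drawn, from left to right, this step is a 1,3-dipolar cycloaddition of nitrous oxide to an alkyne. Nitrous oxide, `[N-:3]=[N+:2]=[O:9]`, is a chain of three atoms, N3, N2 and O9, with no substituent on any of them. The drawing places a formal negative charge on the terminal nitrogen N3 and a formal positive charge on the middle nitrogen N2, and O9 stands at the other end of the chain. The alkyne, `[CH:8]#[C:6]CC(=O)OCC`, has its triple bond between C6 and C8 at the end of a carbon chain, and the ester carbonyl carbon stands one carbon away from C6. The two ends of the nitrous oxide chain bond to the two alkyne carbons: O9-C8 forms at the carbon that bears hydrogen, and N3-C6 forms at the carbon that bears the methylene group. What is new in `CCOC(=O)C[c:6]1[cH:8][o:9][n:2][n:3]1` is a five-membered ring of O9, N2, N3, C6 and C8, in which O9-N2 and N2-N3, each drawn double in nitrous oxide, and C8-C6, drawn triple in the alkyne, are drawn as ring bonds. Both barriers count from the separated molecules, at B3LYP-D3(BJ)/def2-SVP, with geometries and harmonic frequencies of that level, as ideal gases at 298.15 K and 1 atm each; in this class two molecules meet at the saddle point. To reach a free energy of activation the electronic barrier is corrected for zero-point energy, for thermal enthalpy and, through minus the temperature times its change, for entropy. This step's correction, +10.6 kcal/mol, is the barrier in free energy, 33.9 kcal/mol, less the electronic barrier, 23.3 kcal/mol. By itself the entropy term is +10.5 kcal/mol: two molecules that moved freely are one unit at the saddle point, and that motion is now vibration. In the 119 steps counted for this class the median correction is +11.0 kcal/mol, four in five from +10.5 kcal/mol to +12.3 kcal/mol; this step's correction lies inside that range. A margin of 1.3 kcal/mol around the electronic barrier plus 11.0 kcal/mol took in at least four in five of these steps: keep it for a further step. This step's own sum, 34.3 kcal/mol, misses the computed 33.9 kcal/mol by 0.4 kcal/mol: inside the margin.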